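Notes on the butyl ring fragmentation. The forecaster pictured a ring coming apart with a shift built in: the butyl group would move from carbon to nitrogen as the leaving fragment departed, and the two would happen in one event.

The structures first. The reaction is `CCC[CH2:9][c:5]1[n:4][o:8][c:2](=O)[o:3]1>>CCC[CH2:9][N:4]=[C:5]=[O:3].O=[C:2]=[O:8]`. The reactant `CCC[CH2:9][c:5]1[n:4][o:8][c:2](=O)[o:3]1` is a five-membered ring with a butyl chain on one ring carbon. C5 carries that chain through C9 and is bonded to N4 and O3. N4 is bonded to O8, and C2 sits between O8 and O3 and carries the outer oxygen. The products are `CCC[CH2:9][N:4]=[C:5]=[O:3]` and `O=[C:2]=[O:8]`. C9-N4 forms, while C9-C5, N4-O8 and C2-O3 break. C5-O3 and O8-C2 gain double-bond character.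

Back to the forecaster's reasoning. The forecaster reasoned that N4-O8 would be the weakest link and should be largely broken at the transition state. It reasoned that stretching this bond would pull the alkyl group across. A primary alkyl group was thought to be a middling migrator, so the forecaster expected the shift to trail the nitrogen-oxygen cleavage. C9-C5 should then be clearly stretched at the transition state, with C9-N4 forming. The forecaster reasoned that the carbon dioxide unit would be partly preformed in the ring, and it expected C2-O3 to need only moderate lengthening before that fragment slipped away. For the height of the barrier, the forecaster argued that N4-O8 and the migrating bond would have to be disturbed together. The forecaster assumed that rings of this kind would survive room temperature and fragment on moderate heating, and it judged the barrier from that. With the nitrogen-oxygen loss advanced and the other changes only partly done, the transition state should sit central between reactant and products.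

Now the energies. Unless something else is named, an energy here is an electronic energy at PBE0-D3(BJ)/def2-TZVP on geometries from B3LYP-D3(BJ)/def2-SVP in the gas phase, and a barrier is counted from the reactant at its lowest located minimum. The calculation gives a reaction energy of -34.3 kcal/mol in electronic energy between the separate, relaxed molecules of the two sides at PBE0-D3(BJ)/def2-TZVP//B3LYP-D3(BJ)/def2-SVP in the gas phase. The climb to the transition state comes out as a 44.1 kcal/mol barrier in electronic energy above the reactant at its lowest located minimum at PBE0-D3(BJ)/def2-TZVP//B3LYP-D3(BJ)/def2-SVP in the gas phase. The blind forecast of 33.0 kcal/mol for the barrier in electronic energy above the reactant at its lowest located minimum at PBE0-D3(BJ)/def2-TZVP//B3LYP-D3(BJ)/def2-SVP in the gas phase came out 11.1 kcal/mol too low.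

On to the geometry of that point, which has a single imaginary frequency of 409i cm-1. Take the migrating carbon. The path opens with C9-C5 measuring 1.48 Å at the reactant end of the path and reaches C9-C5 measuring 1.57 Å at the transition state. The forecast of 1.95 Å for C9-C5 came out 0.38 Å too long. The new bond to nitrogen comes next: the optimised structure has C9-N4 measuring 2.21 Å, and the other end of the path has C9-N4 measuring 1.43 Å at the product end of the path.

Across the ring, the carbon-oxygen cleavage starts from C2-O3 measuring 1.39 Å at the reactant end of the path and arrives at C2-O3 measuring 2.19 Å at the transition state. The forecast of 1.60 Å for C2-O3 came out 0.59 Å too short. The nitrogen-oxygen bond runs from N4-O8 measuring 1.41 Å at the reactant end of the path to N4-O8 measuring 1.93 Å at the transition state.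

How far has each bond come? The bond orders are of Wiberg's kind, in the IAO basis and the charges are IAO charges, at B3LYP-D3(BJ)/def2-SVP. For the two bonds at C9, C9-N4 has made 14% of its change in bond order at the transition state, and C9-C5 has made 20% of its change in bond order. For the two ring cleavages, N4-O8 has made 65% of its change in bond order, and C2-O3 has made 83% of its change in bond order. In raw numbers, the bond order of C9-C5 at the transition state, 0.82, is larger than that of N4-O8, 0.34, and the bond order of N4-O8 at the transition state, 0.34, is larger than that of C2-O3, 0.17. The two carbon-oxygen bonds on their way to double bonds stand at a C5-O3 bond order of 1.52 at the transition state and an O8-C2 bond order of 1.69.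

The motion over the barrier tells the same thing in another measure. N4-O8 makes up 45% of the stretching of the four forming and breaking bonds in the imaginary mode, and C2-O3 makes up 37% of the stretching of the four forming and breaking bonds in the imaginary mode. The remaining shares: C9-N4 makes up 14% of the stretching of the four forming and breaking bonds in the imaginary mode, and C9-C5 makes up 3% of the stretching of the four forming and breaking bonds in the imaginary mode.

For the oxygens, O3 has a charge of -0.30 e on O3 at the reactant end of the path against a charge of -0.48 e on O3 at the transition state. O8 has a charge of -0.22 e on O8 at the reactant end of the path against a charge of -0.30 e on O8 at the transition state.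

The sequence along the path: along the path the bonds change in one stage, and along the path C2-O3 changes before C9-C5. On average the four forming and breaking bonds stand at 46% of their change in bond order at the transition state, with a synchronicity of 0.58 at the transition state.

Last item, the overall look of the transition state. The blind forecast that the transition state would be central holds: the transition state is central.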